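Both starting materials hold the same ring of six atoms: five carbons and one sulfur, with two double bonds drawn in it. Both also open it in the same way, and the whole skeleton is shared: same ring, same sulfur, same methylene end. For the methoxycarbonyl member the step is `COC(=O)[C:3]1=[CH:4][CH:8]=[CH:5][CH2:6][S:7]1>>COC(=O)[C:3](/[CH:4]=[CH:8]\[CH:5]=[CH2:6])=[S:7]`. For the 4-acetylphenyl member it is `CC(=O)c1ccc([C:3]2=[CH:4][CH:8]=[CH:5][CH2:6][S:7]2)cc1>>CC(=O)c1ccc([C:3](/[CH:4]=[CH:8]\[CH:5]=[CH2:6])=[S:7])cc1`.

Reading the drawings, S7-C6 breaks and the ring comes apart, and no bond forms between new partners. In the same step S7-C3 rises to a double bond, and C4-C3 drops to a single bond. Further along the chain, C8-C4 and C6-C5 rise to double bonds, and C5-C8 drops to a single bond.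

One thing differs: the group on C3, which is a methoxycarbonyl group in one reaction and a 4-acetylphenyl group in the other. C3 is no end of the breaking bond, but it is bonded straight to S7, which is. The swap therefore sits right next to the reacting bond.

That leaves three plain questions for anyone planning to make these compounds. What does the swap do to the barrier? How far has the breaking bond gone at each transition state? And where does each step end?

Start with the barrier. The level is ωB97M-V/def2-TZVP//B3LYP-D3(BJ)/def2-SVP in the gas phase and the energies are given in electronic energy, unless something else is named; a barrier is counted from the reactant at its lowest located minimum. In the calculation, going from the methoxycarbonyl member to the 4-acetylphenyl member lowers the barrier in electronic energy above the reactant at its lowest located minimum at ωB97M-V/def2-TZVP//B3LYP-D3(BJ)/def2-SVP in the gas phase by 1.9 kcal/mol, from 35.8 kcal/mol to 33.9 kcal/mol.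

Now put the two transition states side by side and look at the one bond drawn as breaking. The bond orders are of Wiberg's kind, in the IAO basis, at B3LYP-D3(BJ)/def2-SVP. How far has S7-C6 come in each member? The share of its change in bond order that S7-C6 has made at the transition state of the methoxycarbonyl member, 77%, and that at the transition state of the 4-acetylphenyl member, 75%, are about the same. As for the place of these saddle points on the path, the transition state is late in both members.

Next come the end points, the open chains `[CH2:6]=[CH:5]/[CH:8]=[CH:4]\[C:3](=[S:7])C(=O)OC` and `[CH2:6]=[CH:5]/[CH:8]=[CH:4]\[C:3](=[S:7])c1ccc(C(C)=O)cc1`, each with its sulfur now doubly bonded to C3. For these two products, the calculation has the reaction energy in electronic energy between the reactant and the product, each at its lowest located minimum at ωB97M-V/def2-TZVP//B3LYP-D3(BJ)/def2-SVP in the gas phase for the 4-acetylphenyl member, 20.3 kcal/mol, is lower than that for the methoxycarbonyl member, 25.3 kcal/mol.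

One last look goes to the energies at the level of the geometries themselves, where the barrier in electronic energy above the reactant at its lowest located minimum at B3LYP-D3(BJ)/def2-SVP in the gas phase for the 4-acetylphenyl member, 26.9 kcal/mol, is lower than that for the methoxycarbonyl member, 28.5 kcal/mol.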